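`CC(C)(C)[C:4]#[N+:3][N-:9]C.c1coc([C:1]#[CH:8])n1`

Notes to self, one change, two reactions. What stays the same: the alkyne `[CH:8]#[C:1]c1ncco1`, with the oxazole ring on C1 and a hydrogen on C8, and the methyl group on N9 of the other partner. The bonds on the drawing stay the same as well. C4-C1 forms and N9-C8 forms, and the result is a five-membered pyrazole ring made of C4, N3, N9, C8 and C1. C4-N3 and C1-C8 are drawn as triple bonds in the reactants and as ring bonds in the product.

What changes is one group. The tert-butyl reaction starts from `C[N-:9][N+:3]#[C:4]C(C)(C)C` and the 4-fluorophenyl reaction from `C[N-:9][N+:3]#[C:4]c1ccc(F)cc1`. Each group is attached directly to C4, and C4 is one end of a forming bond. The change therefore sits on a reacting atom, while N9, the end of the other forming bond, is two bonds away from C4 through N3.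

Open questions for the pair. How high is the barrier in each member, and in which direction does it change between them? What happens at C4-C1, right beside the changed group? What happens at N9-C8, on the other side of the forming ring?

Convention for everything below: energies are given in electronic energy at ωB97M-V/def2-TZVP//B3LYP-D3(BJ)/def2-SVP in the gas phase and a barrier is counted from the separated molecules, unless something else is named. Barriers now. From the tert-butyl member to the 4-fluorophenyl member the barrier in electronic energy above the separated molecules at ωB97M-V/def2-TZVP//B3LYP-D3(BJ)/def2-SVP in the gas phase goes up by 1.4 kcal/mol, from 2.2 kcal/mol to 3.6 kcal/mol.

On to the two transition states. The bond to ask about next is C4-C1, the one on the carbon that carries the changed group. C4-C1 at the transition state of the 4-fluorophenyl member, 2.48 Å, is shorter than that bond at the transition state of the tert-butyl member, 2.52 Å.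

Charges enter the notes here, and the bond orders are of Wiberg's kind, in the IAO basis and the charges are IAO charges, at B3LYP-D3(BJ)/def2-SVP. What about N9-C8, and the atoms at the ends of both new bonds? In the calculation, the two members are about the same in the N9-C8 distance, the charge on C4, the charge on N9, the charge on C1 and the charge on C8, all at the transition state.

Where on the path does each transition state stand? The transition state is early in both members.

Then the end of the step, with the pyrazole ring closed. The reaction energy in electronic energy between the separate, relaxed molecules of the two sides at ωB97M-V/def2-TZVP//B3LYP-D3(BJ)/def2-SVP in the gas phase for the tert-butyl member, -118.6 kcal/mol, is lower than that for the 4-fluorophenyl member, -117.5 kcal/mol.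

Final entry, the same two transition states once more: the barrier in electronic energy above the separated molecules at B3LYP-D3(BJ)/def2-SVP in the gas phase for the 4-fluorophenyl member, 0.6 kcal/mol, is higher than that for the tert-butyl member, -1.0 kcal/mol.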